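Exam question: how high is the barrier of the step `CN(C)C(=O)[C:9](=[O:4])[CH2:8][SiH:6](C)C>>CN(C)C(=O)[C:9]([O:4][SiH:6](C)C)=[CH2:8]`, and which number does "the barrier" stand for?

On the left, the methylene carbon C8 carries the dimethylsilyl group through Si6, and Si6 also bears one hydrogen. C8 is joined to the ketone carbon C9, and C9 holds O4 by a double bond and carries the dimethylamide carbonyl group. On the right, Si6 sits on O4, and C8 is a methylene end doubly bonded to C9. As drawn, from left to right, this step is a 1,3-shift of a silyl group from carbon to oxygen. The drawing demands these changes: Si6-C8 breaks, the new bond Si6-O4 forms, C8-C9 rises to a double bond, and C9-O4 drops to a single bond.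

The forecaster pictured silicon bridging C8 and O4 at the saddle point. It reasoned that silicon would take on an extra ligand readily, and that its hydrogen would make it more willing to do so. The forecaster argued that the amide carbonyl next to C9 should make O4 less basic, so that the pull of oxygen on silicon should be moderate. The forecaster concluded that the shift should be readily accessible. The forecaster reasoned that a silicon-oxygen bond should be considerably stronger than a silicon-carbon bond, and that this gain should outweigh the cost of trading a carbonyl pi bond for a carbon-carbon pi bond. It thought that conjugation of the product with the amide carbonyl should add some stabilization, and that the repelling dipoles of the two adjacent carbonyls should burden the reactant. It expected the step to be clearly downhill.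

The height of the climb comes next. Unless something else is named, an energy here is an electronic energy at ωB97M-V/def2-TZVP on geometries from B3LYP-D3(BJ)/def2-SVP in the gas phase, and a barrier is counted from the reactant at its lowest located minimum. The calculation arrives at a barrier in electronic energy above the reactant at its lowest located minimum at ωB97M-V/def2-TZVP//B3LYP-D3(BJ)/def2-SVP in the gas phase that comes to 33.4 kcal/mol. The blind forecast of 30.0 kcal/mol for the barrier in electronic energy above the reactant at its lowest located minimum at ωB97M-V/def2-TZVP//B3LYP-D3(BJ)/def2-SVP in the gas phase lies 3.4 kcal/mol under the calculated value.

The other kinds of energy start from this bare electronic value. Zero-point energy is the energy of vibration that every molecule keeps even in its lowest vibrational state. With this term included, the step has a barrier in electronic energy with zero-point energy above the reactant at its lowest located minimum at ωB97M-V/def2-TZVP//B3LYP-D3(BJ)/def2-SVP in the gas phase that comes to 32.3 kcal/mol. Enthalpy comes next, with a barrier in enthalpy above the reactant at its lowest located minimum at ωB97M-V/def2-TZVP//B3LYP-D3(BJ)/def2-SVP in the gas phase that comes to 31.9 kcal/mol. Going from electronic energy to enthalpy at B3LYP-D3(BJ)/def2-SVP in the gas phase lowers the barrier, counted from the reactant at its lowest located minimum, by 1.5 kcal/mol. Free energy in the harmonic treatment brings a barrier in free energy (harmonic, 1 atm) above the reactant at its lowest located minimum at ωB97M-V/def2-TZVP//B3LYP-D3(BJ)/def2-SVP in the gas phase that comes to 33.5 kcal/mol. At the other standard state, the harmonic treatment yields a barrier in free energy (harmonic, 1 M) above the reactant at its lowest located minimum at ωB97M-V/def2-TZVP//B3LYP-D3(BJ)/def2-SVP in the gas phase that comes to 33.5 kcal/mol. Treating the low modes after Grimme brings a barrier in free energy (low modes after Grimme, 1 atm) above the reactant at its lowest located minimum at ωB97M-V/def2-TZVP//B3LYP-D3(BJ)/def2-SVP in the gas phase that comes to 33.0 kcal/mol. That treatment at the other standard state yields a barrier in free energy (low modes after Grimme, 1 M) above the reactant at its lowest located minimum at ωB97M-V/def2-TZVP//B3LYP-D3(BJ)/def2-SVP in the gas phase that comes to 33.0 kcal/mol.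

Where the step leads is the last question. The step comes with a reaction energy of -8.1 kcal/mol in electronic energy between the minima at the two ends of the path at ωB97M-V/def2-TZVP//B3LYP-D3(BJ)/def2-SVP in the gas phase. It also shows a reaction energy of -5.2 kcal/mol in electronic energy between the minima at the two ends of the path at B3LYP-D3(BJ)/def2-SVP in the gas phase. The calculation adds a reaction energy of -8.2 kcal/mol in electronic energy between the separate, relaxed molecules of the two sides at ωB97M-V/def2-TZVP//B3LYP-D3(BJ)/def2-SVP in the gas phase. The blind forecast of -15.0 kcal/mol for the reaction energy in electronic energy between the separate, relaxed molecules of the two sides at ωB97M-V/def2-TZVP//B3LYP-D3(BJ)/def2-SVP in the gas phase lies 6.8 kcal/mol under the calculated value.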